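One group sits on the reacting atoms of `C[Si](C)(C)C[C:6]1=[CH:7][CH2:8][CH2:1]1>>C[Si](C)(C)C[C:6]([CH:7]=[CH2:8])=[CH2:1]`: the trimethylsilylmethyl group on C6. The step drawn here, read from left to right, is an electrocyclic ring opening of a cyclobutene. The reactant `C[Si](C)(C)C[C:6]1=[CH:7][CH2:8][CH2:1]1` has a four-membered carbon ring made up of C6, C7, C8 and C1, and its one double bond joins C6 to C7. C6 carries no hydrogen: its three neighbours are C7, C1 and the methylene carbon of the substituent. That methylene carbon links C6 to a silicon atom, and the silicon atom bears three methyl groups. The remaining ring carbons carry hydrogen alone: C7 has one hydrogen, while C8 and C1 have two each. C6 is thus the one ring carbon with a substituent other than hydrogen, and C1 and C7, its two ring neighbours, both stand next to that group. The single bond C8-C1 is the one ring bond that touches neither C6 nor C7, and neither of its two end atoms bears a substituent. This bond breaks, and with it the ring is lost. C8-C7 rises to a double bond. C6-C1 rises to a double bond. C7-C6 drops to a single bond. No atom leaves the molecule and none joins it. The product `[CH2:8]=[CH:7][C:6](=[CH2:1])C[Si](C)(C)C` is an open-chain diene: C1 and C8 are now terminal methylene ends, C7 bears its one hydrogen and links the two new double bonds through C6, and C6 bears the trimethylsilylmethyl group. Geometries from B3LYP-D3(BJ)/def2-SVP; on them electronic energies in the gas phase, barriers from the reactant at its lowest located minimum. 36.1 kcal/mol at B3LYP-D3(BJ)/def2-SVP, 37.9 kcal/mol at ωB97M-V/def2-TZVP: this step's barrier moves by +1.8 kcal/mol between the two. The 208 steps of its class computed alike show +3.4 kcal/mol in the median for that change, eight of ten between +1.7 kcal/mol and +4.7 kcal/mol: this step lies inside that span. For a next step of this class computed alike: add the class's median to the barrier at B3LYP-D3(BJ)/def2-SVP and allow for 1.7 kcal/mol: so near the sum came to the barrier at ωB97M-V/def2-TZVP in eight of ten or more of these steps. On this step itself 36.1 kcal/mol with the median added gives 39.5 kcal/mol, 1.6 kcal/mol from the 37.9 kcal/mol at ωB97M-V/def2-TZVP: within that allowance.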